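The step `c1ccc([C:7]2=[N:6][C@H:4](c3ccccn3)[CH2:5]2)cc1>>c1ccc([C:7](/[N:6]=[CH:4]\c2ccccn2)=[CH2:5])cc1` makes and breaks its bonds within one ring: C5-C4 breaks, C5-C7 rises to a double bond, N6-C4 rises to a double bond, and C7-N6 drops to a single bond. The reactant carries a four-membered ring built from three carbons and one nitrogen. C7 bears the phenyl group, C4 bears a hydrogen and a nitrogen-containing six-membered ring attached through the carbon next to its nitrogen, and C5 is a methylene carbon bonded to both of them. N6 completes the four-membered ring, bonded to C7 and C4. Every bond of this ring appears among the changes listed above, and C5-C4 is the one connection that is lost. C5 stays bonded to C7, and N6 stays bonded to both C7 and C4. In the product the four-membered ring has opened to a chain that runs from the methylene end C5 through C7 and N6 to C4, with a double bond at each end of the chain and a single bond between them. The phenyl group stays on C7, and the nitrogen-containing six-membered ring stays on C4. No hydrogen changes its atom: C5 keeps two and C4 keeps one. Counting neighbours, C4 and C5 each go from four to three, whereas C7 stays at three and N6 at two. C4 is a stereocentre in the reactant. The product has no stereocentre, and as drawn its N6-C4 double bond has C7 and the nitrogen-containing six-membered ring on the same side. Nothing joins the molecule and nothing leaves it, so reactant and product are isomers. How high does the saddle point between these two structures lie?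

No structure was relaxed in a solvent: each number there rests on single points at the gas-phase geometries and is set against the gas phase; energies are electronic, at B3LYP-D3(BJ)/def2-SVP, the barrier counted from the minimum at the reactant end of the path; 0.5 kcal/mol or less counts as about the same. The calculation finds for this ring opening a barrier of 34.7 kcal/mol in the gas phase. For acetonitrile, the conductor-like model leaves the barrier unchanged to the tenth of a kcal/mol; SMD raises it by 1.1 kcal/mol: the first counts as about the same as in the gas phase. For toluene, the conductor-like model leaves the barrier unchanged to the tenth of a kcal/mol; SMD raises it by 1.2 kcal/mol: the first counts as about the same as in the gas phase. In the conductor-like model the barrier comes out about the same in acetonitrile and in toluene: 0.0 kcal/mol apart. By charge is meant the IAO charge. The labelled atoms are C4 with its nitrogen-containing six-membered ring, the methylene carbon C5, N6, and C7 with its phenyl group; at them C5-C4 breaks, C5-C7 and N6-C4 rise to double bonds, and C7-N6 drops to a single bond. Signs aside, the labelled atoms bear about as much charge at the transition state as at the reactant end of the path. In every 100 steps computed alike whose labelled atoms bear about as much charge, signs aside, at the transition state, acetonitrile in the conductor-like model lowers the barrier in 46, raises it in 18 and leaves it about the same in 36: this step belongs to the 36 with about the same barrier; in SMD acetonitrile raises this step's barrier.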